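`C[n:2]1[n:4][n:5][c:8](-c2ccc(-c3ccc(F)cc3)cc2)[n:7]1`

What sits on the reacting atoms? The drawn reactant is a five-membered ring of four nitrogens and one carbon. A methyl group sits on N2, and a biaryl group with a fluorine on its outer ring sits on C8. N2 and C8 are both bonded to N7.

What happens to this ring? The step is drawn as `C[n:2]1[n:4][n:5][c:8](-c2ccc(-c3ccc(F)cc3)cc2)[n:7]1>>C[N-:2][N+:7]#[C:8]c1ccc(-c2ccc(F)cc2)cc1.[N:4]#[N:5]`. As drawn, from left to right, this step is a loss of dinitrogen from a 2,5-disubstituted tetrazole to a nitrile imine. C8-N5 breaks and N2-N4 breaks, so N4 and N5 leave as dinitrogen, and N2, N7 and C8 remain as one chain carrying the methyl and biaryl groups.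

What should this cost, judging by the structures alone? The forecaster reasoned that the ring would have to surrender its delocalized six-electron system on the way to the saddle point. It reasoned that two sigma bonds would have to stretch at once, before the new multiple bonds had formed. The biaryl group should help only a little, through conjugation with the developing dipole. For the step as a whole, the gain from forming dinitrogen was expected to be paid for by breaking the ring and generating a charge-separated dipole. The forecaster judged that balance to be uphill.

How high is the saddle point? Energies are given in electronic energy at ωB97M-V/def2-TZVP//B3LYP-D3(BJ)/def2-SVP in the gas phase, unless something else is named, and a barrier is counted from the reactant at its lowest located minimum. The calculation arrives at a 51.9 kcal/mol barrier in electronic energy above the reactant at its lowest located minimum at ωB97M-V/def2-TZVP//B3LYP-D3(BJ)/def2-SVP in the gas phase. The blind forecast of 42.0 kcal/mol for the barrier in electronic energy above the reactant at its lowest located minimum at ωB97M-V/def2-TZVP//B3LYP-D3(BJ)/def2-SVP in the gas phase was 9.9 kcal/mol too low.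

What happens to that figure as the kind of energy changes? Zero-point energy is the vibrational energy that a molecule keeps even at absolute zero. With this term included, the climb comes to a 48.1 kcal/mol barrier in electronic energy with zero-point energy above the reactant at its lowest located minimum at ωB97M-V/def2-TZVP//B3LYP-D3(BJ)/def2-SVP in the gas phase. Thermal terms then bring a 48.8 kcal/mol barrier in enthalpy above the reactant at its lowest located minimum at ωB97M-V/def2-TZVP//B3LYP-D3(BJ)/def2-SVP in the gas phase. The next step along this line is a 47.1 kcal/mol barrier in free energy (harmonic, 1 atm) above the reactant at its lowest located minimum at ωB97M-V/def2-TZVP//B3LYP-D3(BJ)/def2-SVP in the gas phase. Treating the low modes differently yields a 47.3 kcal/mol barrier in free energy (low modes after Grimme, 1 atm) above the reactant at its lowest located minimum at ωB97M-V/def2-TZVP//B3LYP-D3(BJ)/def2-SVP in the gas phase. A change of standard state gives a 47.1 kcal/mol barrier in free energy (harmonic, 1 M) above the reactant at its lowest located minimum at ωB97M-V/def2-TZVP//B3LYP-D3(BJ)/def2-SVP in the gas phase. The same change for the other treatment gives a 47.3 kcal/mol barrier in free energy (low modes after Grimme, 1 M) above the reactant at its lowest located minimum at ωB97M-V/def2-TZVP//B3LYP-D3(BJ)/def2-SVP in the gas phase.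

Where does the step lead? The geometry method alone assigns a 25.4 kcal/mol reaction energy in electronic energy between the minima at the two ends of the path at B3LYP-D3(BJ)/def2-SVP in the gas phase. The path ends with a 27.1 kcal/mol reaction energy in electronic energy between the minima at the two ends of the path at ωB97M-V/def2-TZVP//B3LYP-D3(BJ)/def2-SVP in the gas phase. Next comes a 28.6 kcal/mol reaction energy in electronic energy between the separate, relaxed molecules of the two sides at ωB97M-V/def2-TZVP//B3LYP-D3(BJ)/def2-SVP in the gas phase. The blind forecast of 18.0 kcal/mol for the reaction energy in electronic energy between the separate, relaxed molecules of the two sides at ωB97M-V/def2-TZVP//B3LYP-D3(BJ)/def2-SVP in the gas phase was 10.6 kcal/mol too low.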